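Take the step as drawn: `C/[N:2]=[N+:1](\C)[N-:3]c1ccc(F)cc1.FC(F)(F)[C:7]#[CH:6]>>C[N:2]1[N:1](C)[N:3](c2ccc(F)cc2)[C:7](C(F)(F)F)=[CH:6]1`. What sits on the atoms that have to react? N2 carries a methyl group and is doubly bonded to N1. N1 carries the second methyl group and the formal positive charge. N3 carries the fluorophenyl ring and the formal negative charge. On the alkyne, C7 bears the trifluoromethyl group and C6 bears a hydrogen. The new bonds are N2-C6 and N3-C7, and the product holds a ring of five atoms.

The step drawn here, read from left to right, is a 1,3-dipolar cycloaddition of an azimine to an alkyne.

What might one infer from these structures alone? The forecaster reasoned that nitrogen at both ends of the dipole would mean a high-lying filled orbital. It expected the trifluoromethyl group on C7 to pull electron density out of the triple bond. A small terminal carbon at C6 should add to that, and the forecaster expected a low barrier. The forecaster reasoned that the two new bonds would make the step strongly downhill. It expected the lone pairs of three adjacent pyramidal nitrogens to repel each other. Weakened conjugation of the aryl ring to N3 should temper the exothermicity as well.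

Before any number can be trusted, its terms have to be fixed. Energies are given in electronic energy at ωB97M-V/def2-TZVP//B3LYP-D3(BJ)/def2-SVP in the gas phase, unless something else is named, and a barrier is counted from the separated molecules.

How high, then, is the saddle point? The calculation finds a barrier in electronic energy above the separated molecules at ωB97M-V/def2-TZVP//B3LYP-D3(BJ)/def2-SVP in the gas phase that comes to 8.0 kcal/mol. The blind forecast of 14.0 kcal/mol for the barrier in electronic energy above the separated molecules at ωB97M-V/def2-TZVP//B3LYP-D3(BJ)/def2-SVP in the gas phase came out 6.0 kcal/mol too high.

Does that figure survive a change in the kind of energy? Zero-point motion brings a barrier in electronic energy with zero-point energy above the separated molecules at ωB97M-V/def2-TZVP//B3LYP-D3(BJ)/def2-SVP in the gas phase that comes to 9.0 kcal/mol. The enthalpy of activation is the enthalpy of the transition state minus that of the starting point, which puts thermal energy and the pressure-volume term on top of the electronic and zero-point energy. This kind of energy yields a barrier in enthalpy above the separated molecules at ωB97M-V/def2-TZVP//B3LYP-D3(BJ)/def2-SVP in the gas phase that comes to 8.7 kcal/mol. What about free energy? The harmonic treatment has a barrier in free energy (harmonic, 1 atm) above the separated molecules at ωB97M-V/def2-TZVP//B3LYP-D3(BJ)/def2-SVP in the gas phase that comes to 21.0 kcal/mol. Does the handling of the low modes matter? Here the answer is a barrier in free energy (low modes after Grimme, 1 atm) above the separated molecules at ωB97M-V/def2-TZVP//B3LYP-D3(BJ)/def2-SVP in the gas phase that comes to 22.2 kcal/mol. The standard state is the next thing to check. For the harmonic treatment the calculation has a barrier in free energy (harmonic, 1 M) above the separated molecules at ωB97M-V/def2-TZVP//B3LYP-D3(BJ)/def2-SVP in the gas phase that comes to 19.1 kcal/mol. The low-mode treatment stands at a barrier in free energy (low modes after Grimme, 1 M) above the separated molecules at ωB97M-V/def2-TZVP//B3LYP-D3(BJ)/def2-SVP in the gas phase that comes to 20.3 kcal/mol.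

From where else can the count start? The two partners also form a complex, and that zero carries a barrier in electronic energy above the complex of the two partners at ωB97M-V/def2-TZVP//B3LYP-D3(BJ)/def2-SVP in the gas phase that comes to 15.8 kcal/mol. The same zero also has a barrier in free energy (harmonic, 1 M) above the complex of the two partners at ωB97M-V/def2-TZVP//B3LYP-D3(BJ)/def2-SVP in the gas phase that comes to 18.1 kcal/mol.

Where does the step lead? The path ends with a -62.1 kcal/mol reaction energy in electronic energy between the minima at the two ends of the path at ωB97M-V/def2-TZVP//B3LYP-D3(BJ)/def2-SVP in the gas phase. The smaller basis has a -60.3 kcal/mol reaction energy in electronic energy between the minima at the two ends of the path at B3LYP-D3(BJ)/def2-SVP in the gas phase. The two sides show a -69.9 kcal/mol reaction energy in electronic energy between the separate, relaxed molecules of the two sides at ωB97M-V/def2-TZVP//B3LYP-D3(BJ)/def2-SVP in the gas phase. The blind forecast of -42.0 kcal/mol for the reaction energy in electronic energy between the separate, relaxed molecules of the two sides at ωB97M-V/def2-TZVP//B3LYP-D3(BJ)/def2-SVP in the gas phase came out 27.9 kcal/mol too high.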